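`[N-:6]=[N+:5]=[O:1].CC(C)OC(=O)[CH:3]=[CH2:7]`

Two bonds have to be made in this case, O1-C7 and N6-C3, and none of the drawn bonds is broken outright. The partners are `[N-:6]=[N+:5]=[O:1]`, a chain of three atoms with O1 at one end, N6 at the other and N5 between them, and `CC(C)OC(=O)[CH:3]=[CH2:7]`, an isopropyl ester whose carbonyl carbon is attached to C3 of a terminal alkene; C7 is the unsubstituted methylene end. In the product, `CC(C)OC(=O)[C@H:3]1[N:6]=[N:5][O:1][CH2:7]1`, O1 is joined to C7 and N6 to C3, so a ring of five atoms is closed, made up of O1, N5, N6, C3 and C7. The ester group stays on C3, which becomes a stereocentre. Within the ring as drawn, C7-C3 drops to a single bond, and so does O1-N5, while N6 and N5 remain linked by a double bond.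

The drawn structures leave several things open. Where along the path does the transition state lie? How far has each of the two new bonds come at a given point? How high is the barrier? At the saddle point the reacting atoms form a ring of five atoms, and the acrylate is s-cis.

Two conventions are needed for what follows. For the bonds, by bond order is meant the Wiberg bond order in the IAO basis, by charge the IAO charge. For the energies, barriers are counted from the complex of the two partners; unless something else is named they are given in electronic energy, in the gas phase, at B3LYP-D3(BJ)/def2-SVP.

The path is followed from the reactant end, and the quantities to look at are the two distances between the partners, oxygen to methylene carbon and nitrogen to substituted carbon. In the calculation, at 2% of the stretch of the path in which the bonds change the electronic energy at B3LYP-D3(BJ)/def2-SVP in the gas phase is 12.5 kcal/mol above the complex of the two partners, with O1-C7 at 2.41 Å (bond order 0.06), N6-C3 at 2.52 Å (0.04).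

The next matter is the location of the energy maximum within this stretch. According to the computed path, the transition state lies at 50% of the stretch of the path in which the bonds change. As a classification, judged by how far the bond changes have come, the transition state is central. The top of the profile corresponds to a barrier of 27.9 kcal/mol in electronic energy above the complex of the two partners at B3LYP-D3(BJ)/def2-SVP in the gas phase. A single-point evaluation on the same geometries gives a barrier of 30.7 kcal/mol in electronic energy above the complex of the two partners at ωB97M-V/def2-TZVP//B3LYP-D3(BJ)/def2-SVP in the gas phase.

On the progress of each new bond, the calculation supplies one marker apiece. For the oxygen end, O1-C7 reaches half of its change at 55% of the stretch of the path in which the bonds change. For the nitrogen end, N6-C3 reaches half of its change at 55% of that stretch. As to the overall form of the profile, the path runs in one stage.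

What remains is the product side of the saddle point, where the same two contacts are the ones to inspect again, now as ring bonds in the making. On that side, at 76% of the stretch of the path in which the bonds change the electronic energy at B3LYP-D3(BJ)/def2-SVP in the gas phase is 18.8 kcal/mol above the complex of the two partners, with O1-C7 at 1.71 Å (bond order 0.71), N6-C3 at 1.80 Å (0.72).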